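Which bonds have to be made and which broken in `C[N:7]=[N+:5]=[N-:4].CN(C)/[CH:2]=[CH:6]/C#N>>CN(C)[C@H:2]1[N:4]=[N:5][N:7](C)[C@@H:6]1C#N`? Read the labels and you can answer that yourself. Two bonds form, N7-C6 and N4-C2, and no bond breaks outright. N7-N5 drops to a single bond, and so does C6-C2. Now look at what sits where. N7 carries the methyl group of the azide and N4 is its terminal nitrogen, while C6 bears the cyano group and C2 the dimethylamino group. In the product, C2, N4, N5, N7 and C6 make up a ring of five atoms.

As drawn, from left to right, this step is a 1,3-dipolar cycloaddition of an azide to an alkene.

Where does the geometry come from? The saddle point and the minima on both sides were optimised at B3LYP-D3(BJ)/def2-SVP in the gas phase, and every other level you meet here is a single point on those geometries. At the saddle point, the reacting atoms form a ring of five atoms. So what is open? How high is the barrier at each level, and how far does each number stand from the one at the geometry's own level?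

You need one convention before any energy: unless something else is named, an energy here is an electronic energy at B3LYP-D3(BJ)/def2-SVP in the gas phase and a barrier is counted from the separated molecules. Your starting number is a 20.5 kcal/mol barrier above the separated molecules, in electronic energy at B3LYP-D3(BJ)/def2-SVP in the gas phase. Keep the geometries and change the level, and the calculation offers a 26.4 kcal/mol barrier above the separated molecules, in electronic energy at B3LYP/6-31G(d)//B3LYP-D3(BJ)/def2-SVP in the gas phase. The remaining level yields a 23.2 kcal/mol barrier above the separated molecules, in electronic energy at PBE0-D3(BJ)/def2-TZVP//B3LYP-D3(BJ)/def2-SVP in the gas phase.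

And the two ends of the step, what lies between them? Again you begin with the geometry's own level, which assigns the step a reaction energy that comes to -13.4 kcal/mol between the separate, relaxed molecules of the two sides, in electronic energy at B3LYP-D3(BJ)/def2-SVP in the gas phase. Next on your list stands a reaction energy that comes to -8.4 kcal/mol between the separate, relaxed molecules of the two sides, in electronic energy at B3LYP/6-31G(d)//B3LYP-D3(BJ)/def2-SVP in the gas phase. The third entry is a reaction energy that comes to -16.3 kcal/mol between the separate, relaxed molecules of the two sides, in electronic energy at PBE0-D3(BJ)/def2-TZVP//B3LYP-D3(BJ)/def2-SVP in the gas phase.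

Now return to the barrier and take the shifts, level by level, in the order you have just used. Set against B3LYP-D3(BJ)/def2-SVP, B3LYP/6-31G(d)//B3LYP-D3(BJ)/def2-SVP raises the barrier, counted from the separated molecules, by 5.9 kcal/mol; both barriers are in electronic energy in the gas phase. And for the remaining level, set against B3LYP-D3(BJ)/def2-SVP, PBE0-D3(BJ)/def2-TZVP//B3LYP-D3(BJ)/def2-SVP raises the barrier, counted from the separated molecules, by 2.7 kcal/mol; both barriers are in electronic energy in the gas phase.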